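If the saddle point of this step stays as it is and only the level of theory changes, how high is the barrier at each level?

Let us begin with the drawing: `C[C:3](=[CH2:5])[C:6](F)=[CH2:4].CC(C)OC[CH:9]=[O:8]>>CC(C)OC[C@@H:9]1[CH2:4][C:6](F)=[C:3](C)[CH2:5][O:8]1`. In the first molecule, the chain runs C5, C3, C6, C4. A methyl group sits on C3 and a fluorine on C6, the two inner carbons, while C4 and C5 are methylene ends. In the second molecule, C9 is the aldehyde carbon and O8 the aldehyde oxygen. C9 also carries a methylene group that leads through an ether oxygen to an isopropyl group.

C4-C9 and C5-O8 are the two new bonds, and a six-membered ring closes in the product. As drawn, C4-C6, C3-C5 and C9-O8 each drop to a single bond, and C6-C3 rises to a double bond, with the methyl group and the fluorine on its two carbons. As drawn, from left to right, this step is a hetero-Diels-Alder reaction of a diene with a heterodienophile.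

At the saddle point the reacting atoms form a ring of six atoms, with an exo shape. That saddle point and the minima on both sides were optimised at B3LYP-D3(BJ)/def2-SVP, and every other level is a single point on those geometries. How high is the barrier at each level? How large is the reaction energy? How far does each barrier stand from the one at the geometry's own level?

Unless something else is named, barriers are counted from the separated molecules and given in electronic energy, in the gas phase, at B3LYP-D3(BJ)/def2-SVP. The geometry's own level yields a 16.7 kcal/mol barrier in electronic energy above the separated molecules at B3LYP-D3(BJ)/def2-SVP in the gas phase. The first single point gives a 22.7 kcal/mol barrier in electronic energy above the separated molecules at M06-2X/6-311+G(d,p)//B3LYP-D3(BJ)/def2-SVP in the gas phase. Then the basis set changes, and the figure is a 24.0 kcal/mol barrier in electronic energy above the separated molecules at M06-2X/def2-TZVP//B3LYP-D3(BJ)/def2-SVP in the gas phase. Then the functional changes on that basis set, and on the same geometries the figure is a 23.8 kcal/mol barrier in electronic energy above the separated molecules at ωB97X-D/def2-TZVP//B3LYP-D3(BJ)/def2-SVP in the gas phase.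

Now the product end of the path, in the same order. The geometry's own level yields a reaction energy of -30.7 kcal/mol in electronic energy between the separate, relaxed molecules of the two sides at B3LYP-D3(BJ)/def2-SVP in the gas phase. The first single point gives a reaction energy of -30.7 kcal/mol in electronic energy between the separate, relaxed molecules of the two sides at M06-2X/6-311+G(d,p)//B3LYP-D3(BJ)/def2-SVP in the gas phase. With the basis set changed, the figure is a reaction energy of -29.7 kcal/mol in electronic energy between the separate, relaxed molecules of the two sides at M06-2X/def2-TZVP//B3LYP-D3(BJ)/def2-SVP in the gas phase. With the functional changed as well, on the same geometries the figure is a reaction energy of -28.9 kcal/mol in electronic energy between the separate, relaxed molecules of the two sides at ωB97X-D/def2-TZVP//B3LYP-D3(BJ)/def2-SVP in the gas phase.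

How far, then, does each barrier stand from the one at the geometry's own level? With B3LYP-D3(BJ)/def2-SVP as the reference, M06-2X/6-311+G(d,p)//B3LYP-D3(BJ)/def2-SVP gives a barrier, counted from the separated molecules, that is 6.0 kcal/mol higher, in electronic energy in the gas phase. For the next single point, with B3LYP-D3(BJ)/def2-SVP as the reference, M06-2X/def2-TZVP//B3LYP-D3(BJ)/def2-SVP gives a barrier, counted from the separated molecules, that is 7.3 kcal/mol higher, in electronic energy in the gas phase. And for the remaining one, with B3LYP-D3(BJ)/def2-SVP as the reference, ωB97X-D/def2-TZVP//B3LYP-D3(BJ)/def2-SVP gives a barrier, counted from the separated molecules, that is 7.1 kcal/mol higher, in electronic energy in the gas phase.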